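Notes to self, one step to keep straight. Read the left side of `CO[C@H:9]1[C:3](=O)[CH:1]=[C:6]1c1cccc(F)c1>>CO/[CH:9]=[C:6](/c1cccc(F)c1)[CH:1]=[C:3]=O` before anything else. The reactant holds a ring of four atoms. C9 carries the methoxy group and one hydrogen, and it is bonded to the carbonyl carbon C3. C6 carries the fluorophenyl ring, and C1 bears only a hydrogen. C1-C6 is the ring double bond. On the right side, C3-C9 breaks. C3-C1 rises to a double bond, C6-C9 rises to a double bond, and C1-C6 drops to a single bond.

The step drawn here, read from left to right, is an electrocyclic ring opening of a cyclobutenone to a vinylketene.

The forecaster reasoned that the methoxy group on C9 turned inward toward the ketene chain. That sense of rotation was expected to be disfavoured for a strong pi donor. The forecaster concluded that the barrier should lie above that of a plain cyclobutenone. The forecaster thought that aryl conjugation and the opening of the four-membered ring would favour the open form. It expected the trade of a carbonyl for a ketene to pull the other way. The forecaster judged that the inward methoxy group would add to that cost. The forecaster concluded that the step would be close to thermoneutral and slightly uphill in electronic energy.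

Time for energies. What follows is electronic energy at ωB97M-V/def2-TZVP on geometries from B3LYP-D3(BJ)/def2-SVP in the gas phase wherever nothing else is named, with each barrier counted from the reactant at its lowest located minimum.

The opening has a 37.2 kcal/mol barrier in electronic energy above the reactant at its lowest located minimum at ωB97M-V/def2-TZVP//B3LYP-D3(BJ)/def2-SVP in the gas phase. The blind forecast of 32.0 kcal/mol for the barrier in electronic energy above the reactant at its lowest located minimum at ωB97M-V/def2-TZVP//B3LYP-D3(BJ)/def2-SVP in the gas phase came out 5.2 kcal/mol too low.

Zero-point energy goes in next, and the calculation has a 35.3 kcal/mol barrier in electronic energy with zero-point energy above the reactant at its lowest located minimum at ωB97M-V/def2-TZVP//B3LYP-D3(BJ)/def2-SVP in the gas phase.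

The enthalpy of activation is the enthalpy difference between the transition state and the reactant, with zero-point and thermal energy counted on top of the electronic energy. For this opening the computed figure is a 35.3 kcal/mol barrier in enthalpy above the reactant at its lowest located minimum at ωB97M-V/def2-TZVP//B3LYP-D3(BJ)/def2-SVP in the gas phase.

Free energy is the next kind along, and the saddle point stands at a 35.4 kcal/mol barrier in free energy (harmonic, 1 atm) above the reactant at its lowest located minimum at ωB97M-V/def2-TZVP//B3LYP-D3(BJ)/def2-SVP in the gas phase. Treating the low modes separately gives a 35.4 kcal/mol barrier in free energy (low modes after Grimme, 1 atm) above the reactant at its lowest located minimum at ωB97M-V/def2-TZVP//B3LYP-D3(BJ)/def2-SVP in the gas phase. Now the standard state. The harmonic treatment has a 35.4 kcal/mol barrier in free energy (harmonic, 1 M) above the reactant at its lowest located minimum at ωB97M-V/def2-TZVP//B3LYP-D3(BJ)/def2-SVP in the gas phase. The low-mode treatment has a 35.4 kcal/mol barrier in free energy (low modes after Grimme, 1 M) above the reactant at its lowest located minimum at ωB97M-V/def2-TZVP//B3LYP-D3(BJ)/def2-SVP in the gas phase.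

Where does the count start? Taking the path's own end as the zero gives a 37.2 kcal/mol barrier in electronic energy above the minimum at the reactant end of the path at ωB97M-V/def2-TZVP//B3LYP-D3(BJ)/def2-SVP in the gas phase.

Last, where the step leads. The path ends with a reaction energy in electronic energy between the minima at the two ends of the path at ωB97M-V/def2-TZVP//B3LYP-D3(BJ)/def2-SVP in the gas phase that comes to 3.3 kcal/mol. The geometry method has a reaction energy in electronic energy between the minima at the two ends of the path at B3LYP-D3(BJ)/def2-SVP in the gas phase that comes to 1.5 kcal/mol. The step shows a reaction energy in electronic energy between the separate, relaxed molecules of the two sides at ωB97M-V/def2-TZVP//B3LYP-D3(BJ)/def2-SVP in the gas phase that comes to -1.7 kcal/mol. The blind forecast of 3.0 kcal/mol for the reaction energy in electronic energy between the separate, relaxed molecules of the two sides at ωB97M-V/def2-TZVP//B3LYP-D3(BJ)/def2-SVP in the gas phase came out 4.7 kcal/mol too high.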